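In the diene `FC(F)(F)/[CH:9]=[CH:7]/[CH:1]=[CH2:4]` a trifluoromethyl group sits on C9, one terminus of the four-carbon chain, while the other terminus, C4, is an unsubstituted methylene end. In the alkene `N#C/[CH:8]=[CH:6]/Cl` the cyano group stands on C8 and the chlorine atom on C6, on opposite sides of the double bond. The product `N#C[C@H:8]1[CH2:4][CH:1]=[CH:7][C@@H:9](C(F)(F)F)[C@@H:6]1Cl` is a ring of six carbon atoms as drawn, and comparing it with the starting molecules tells which bonds change. C4-C8 forms, joining the methylene end to the carbon that bears the cyano group. C9-C6 forms, joining the carbon with the trifluoromethyl group to the carbon with the chlorine. C4-C1, C7-C9 and C8-C6 each drop to a single bond, and C1-C7 rises to a double bond. At the saddle point the reacting atoms form a ring of six atoms, and its shape is endo.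

How high does this saddle point stand above the two molecules, and how does the energy of the product compare with theirs? A convention comes before any answer: unless something else is named, an energy here is an electronic energy at B3LYP-D3(BJ)/def2-SVP in the gas phase, and a barrier is counted from the separated molecules. The saddle point and the minima on both sides were optimised at that level, and every other level is a single point on those structures. At the geometry's own level the calculation finds a barrier of 14.8 kcal/mol in electronic energy above the separated molecules at B3LYP-D3(BJ)/def2-SVP in the gas phase. The product side appears as a reaction energy in electronic energy between the separate, relaxed molecules of the two sides at B3LYP-D3(BJ)/def2-SVP in the gas phase that comes to -44.2 kcal/mol.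

What do the remaining levels make of the same step? Keeping the name of the method and exchanging the basis set yields a barrier of 19.6 kcal/mol in electronic energy above the separated molecules at B3LYP-D3(BJ)/def2-TZVP//B3LYP-D3(BJ)/def2-SVP in the gas phase; going from B3LYP-D3(BJ)/def2-SVP to B3LYP-D3(BJ)/def2-TZVP//B3LYP-D3(BJ)/def2-SVP, in electronic energy in the gas phase, raises the barrier, counted from the separated molecules, by 4.8 kcal/mol. The companion number is a reaction energy in electronic energy between the separate, relaxed molecules of the two sides at B3LYP-D3(BJ)/def2-TZVP//B3LYP-D3(BJ)/def2-SVP in the gas phase that comes to -35.4 kcal/mol.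

Two levels of the next family come in turn. One of them returns a barrier of 16.7 kcal/mol in electronic energy above the separated molecules at M06-2X/6-31G(d)//B3LYP-D3(BJ)/def2-SVP in the gas phase, and going from B3LYP-D3(BJ)/def2-SVP to M06-2X/6-31G(d)//B3LYP-D3(BJ)/def2-SVP, in electronic energy in the gas phase, raises the barrier, counted from the separated molecules, by 1.9 kcal/mol. Its partner has a barrier of 18.0 kcal/mol in electronic energy above the separated molecules at M06-2X/6-311+G(d,p)//B3LYP-D3(BJ)/def2-SVP in the gas phase, and going from B3LYP-D3(BJ)/def2-SVP to M06-2X/6-311+G(d,p)//B3LYP-D3(BJ)/def2-SVP, in electronic energy in the gas phase, raises the barrier, counted from the separated molecules, by 3.2 kcal/mol.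

The last family again offers two levels. For one of them, going from B3LYP-D3(BJ)/def2-SVP to ωB97X-D/def2-SVP//B3LYP-D3(BJ)/def2-SVP, in electronic energy in the gas phase, raises the barrier, counted from the separated molecules, by 4.4 kcal/mol. For the other, going from B3LYP-D3(BJ)/def2-SVP to ωB97X-D/6-311+G(d,p)//B3LYP-D3(BJ)/def2-SVP, in electronic energy in the gas phase, raises the barrier, counted from the separated molecules, by 6.8 kcal/mol. Outside that comparison, ωB97M-V/def2-TZVP, which benchmarks usually find more accurate, gives this step a barrier of 21.4 kcal/mol and a reaction energy of -46.0 kcal/mol on the same geometries.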